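`FC(F)(F)c1cccc(/[CH:9]=[CH:8]/[O:5][CH2:4][C:3]#[CH:6])c1`

The ring of reacting atoms at the saddle point has six members, C9, C8, O5, C4, C3 and C6, and these are the atoms to keep in mind when reading the drawing: `FC(F)(F)c1cccc(/[CH:9]=[CH:8]/[O:5][CH2:4][C:3]#[CH:6])c1>>FC(F)(F)c1cccc([C@H:9]([CH:6]=[C:3]=[CH2:4])[CH:8]=[O:5])c1`. As drawn, from left to right, this step is a propargyl Claisen-type [3,3]-sigmatropic rearrangement to an allene.

Left side, atom by atom. The reactant is an enol ether with a propargyl group on oxygen. O5 links two carbon arms: C8 on one side, the methylene carbon C4 on the other. C8 carries one hydrogen and is double-bonded to C9. That alkene is drawn trans, with O5 on C8 opposite the aryl ring on C9. C9 carries one hydrogen besides that aryl ring. C4 carries two hydrogens and is joined to C3, and C3 is triple-bonded to C6, the terminal alkyne carbon, which has one hydrogen on it. C3 itself bears no hydrogen. The aryl ring has a trifluoromethyl group meta to the carbon that bears C9. That aryl ring is the one substituent on the six reacting atoms; every other position on them holds hydrogen.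

Right side. The product is an aldehyde and an allene joined through one carbon. C9 now bears four different groups: its hydrogen, the aryl ring, the formyl group made of C8 and O5, and the allene through C6. The drawing gives C9 a defined configuration. The allene runs C6, C3, C4, with C3 in the centre and C4 as a methylene end.

Now the bonds, as drawn. C9-C6 forms: a new carbon-carbon bond between the aryl-bearing alkene carbon and the terminal alkyne carbon. O5-C4 breaks: the carbon-oxygen bond to the propargyl group is lost. Those are the one bond made and the one bond broken. The others change in order alone. C8-O5 rises to a double bond, which gives the aldehyde. C9-C8 drops to a single bond. C4-C3 rises to a double bond. C3-C6, triple in the reactant, is drawn double in the product.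

At B3LYP-D3(BJ)/def2-SVP in the gas phase: electronic energies, counted from the minimum at the reactant end of the path; a bond's progress is the share made of its change in Wiberg bond order between the path's two ends. 26.3 kcal/mol up to the saddle point, -19.9 kcal/mol from end to end of the path. The saddle point has C9-C6 at 2.24 Å (bond order 0.30) and O5-C4 at 1.84 Å (bond order 0.49). At the saddle point the two forming and breaking bonds have come 39% of their way on the mean; its class, 206 steps computed alike, has a median of 39%, with eight of ten from 35% to 40%: this step lies at that median. Halved at the median of their reaction energies, -23.6 kcal/mol, these steps show a median of 38% at the saddle points of the more downhill half and of 40% in the other half: in this class the bonds have come less far at the saddle points of the more downhill steps; this step is of the less downhill half. Its class beside two others computed alike, in the order of their median reaction energies; each gives that median and the median of how far the bonds have come at the saddle points: 372 steps of the kind a retro-Diels-Alder loss of carbon dioxide from the bicyclic adduct of a 2-pyrone and an alkyne: -53.4 kcal/mol, 39%; this step's own class, 206 steps: -23.6 kcal/mol, 39%; 328 steps of the kind a loss of carbon monoxide from a furan-2,3-dione to an alpha-oxoketene: +19.0 kcal/mol, 68%. On a next step of this step's class allow for 4 points to either side of the class's median: eight of ten or more of its steps lie within that; less far the more downhill that next step is.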